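`Br[C:6]#[N+:4][O-:1].FC(F)(F)[N:8]=[CH2:3]`

A bromine atom sits on C6 of the nitrile oxide `[O-][N+]#CBr`, and a trifluoromethyl group sits on N8 of the imine `[CH2:3]=[N:8]C(F)(F)F`, whose other end, C3, is a methylene carbon. The step as drawn is `Br[C:6]#[N+:4][O-:1].FC(F)(F)[N:8]=[CH2:3]>>FC(F)(F)[N:8]1[C:6](Br)=[N:4][O:1][CH2:3]1`.

The step drawn here, read from left to right, is a 1,3-dipolar cycloaddition of a nitrile oxide to an imine.

What stands on the left? The nitrile oxide is a chain of bromine, C6, N4 and O1, with C6 triple-bonded to N4, a formal positive charge on N4 and a formal negative charge on O1. The imine has a double bond between N8 and C3, and C3 carries two hydrogens.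

What stands on the right? The product `FC(F)(F)[N:8]1[CH2:3][O:1][N:4]=[C:6]1Br` is one molecule with no formal charges, built on a five-membered ring that runs O1, N4, C6, N8, C3 and back to O1.

Which bonds are new? C6-N8 forms, joining the carbon that bears bromine to the nitrogen that bears the trifluoromethyl group. O1-C3 forms as well, joining the oxygen to the methylene end.

Which bonds are gone? No drawn bond breaks outright. N8-C3 drops to a single bond, and the link between C6 and N4, triple on the left, is drawn double on the right. N8 now carries three single bonds: to C3, to C6 and to the trifluoromethyl group.

The energies are electronic, in the gas phase; the geometries come from B3LYP-D3(BJ)/def2-SVP and stay the same at both levels; each reaction energy is taken between the separate, relaxed molecules of the two sides.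

This step's reaction energy reads -42.3 kcal/mol at B3LYP-D3(BJ)/def2-SVP and -48.0 kcal/mol at ωB97M-V/def2-TZVP, a shift of -5.7 kcal/mol.

Within the class, over 74 counted steps, the same change of level shifts the reaction energy by -4.7 kcal/mol in the median, by -6.1 kcal/mol to -3.9 kcal/mol in eight of ten; among those counted, this step lies inside that span.

On a further step of the class, the reaction energy at ωB97M-V/def2-TZVP is estimated as the one at B3LYP-D3(BJ)/def2-SVP less 4.7 kcal/mol; 1.4 kcal/mol is the margin (how far that span reaches from its median); such a margin covers the move from one level to the other and says nothing of the error left at the second.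

For this step the rule yields -42.3 kcal/mol less 4.7 kcal/mol, that is -47.0 kcal/mol; the calculation at ωB97M-V/def2-TZVP has -48.0 kcal/mol, a gap of 1.0 kcal/mol, inside the margin.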